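Ketene pair, notes for later. In `CC(C)=[C:5]=[O:8]` the central carbon C5 carries O8 on one side and, on the other, a carbon with two methyl groups. In `C[C:3](Cl)=[C:1]=O` the central carbon C1 carries its own oxygen, and next to it sits C3 with a methyl group and a chlorine. The step as drawn: `CC(C)=[C:5]=[O:8].C[C:3](Cl)=[C:1]=O>>CC(C)=[C:5]1[O:8][C:1](=O)[C@@:3]1(C)Cl`. The step drawn here, read from left to right, is a [2+2] cycloaddition of two ketenes to a 4-alkylidene beta-lactone (the diketene type).

The product `CC(C)=[C:5]1[O:8][C:1](=O)[C@@:3]1(C)Cl` has a four-membered ring. Two new bonds close it, C3-C5 and C1-O8. C3-C1 drops to a single bond, and C5-O8 drops to a single bond as well. C1 keeps its other oxygen as the ring carbonyl. C5 keeps its double bond to the carbon with the two methyl groups, and that double bond stands outside the ring. C3 ends up holding the methyl group, the chlorine, C1 and C5.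

From the structures one would expect the two new bonds to differ in character and to form at different moments. The forecaster reasoned that the central carbon of a ketene should be electrophilic and that the terminal carbon should be the nucleophilic end. The forecaster expected C3 to attack C5 first. That contact should push electron density onto O8, which would then close onto C1. The forecaster concluded that C3-C5 should change first and that C1-O8 should lag in a second phase, so it pictured a path with two recognizable stages. The two methyl groups should make C5 somewhat less electrophilic, and they should make O8 a better donor. The methyl group on C3 should raise its nucleophilicity, and the chlorine should blunt it. The forecaster reasoned that the charges developing between the partners would be only moderately stabilized, and it guessed a value for the barrier above the complex. The forecaster expected a central transition state.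

Two conventions before following the atoms. Barriers are counted from the complex of the two partners; unless something else is named they are given in electronic energy, in the gas phase, at B3LYP-D3(BJ)/def2-SVP. The bond orders are of Wiberg's kind, in the IAO basis.

The atoms to watch are C3 and C5 on one side, C1 and O8 on the other. At 25% of the stretch of the path in which the bonds change the electronic energy at B3LYP-D3(BJ)/def2-SVP in the gas phase is 24.5 kcal/mol above the complex of the two partners, with C3-C5 at 2.08 Å (bond order 0.32), C1-O8 at 2.25 Å (0.13).

Where is the top of the climb? The transition state lies at 30% of the stretch of the path in which the bonds change. At that saddle point the calculation has a barrier in electronic energy above the complex of the two partners at B3LYP-D3(BJ)/def2-SVP in the gas phase that comes to 25.1 kcal/mol. Right beside it stands a barrier in electronic energy above the complex of the two partners at ωB97M-V/def2-TZVP//B3LYP-D3(BJ)/def2-SVP in the gas phase that comes to 25.8 kcal/mol. As for the height of the climb, the blind forecast of 22.0 kcal/mol for the barrier in electronic energy above the complex of the two partners at B3LYP-D3(BJ)/def2-SVP in the gas phase was 3.1 kcal/mol too low. The blind forecast that the transition state would be central does not hold: judged by how far the bond changes have come, the transition state is early.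

Next stop lies beyond the saddle point, with the same two pairs of atoms to read. At 74% of the stretch of the path in which the bonds change the electronic energy at B3LYP-D3(BJ)/def2-SVP in the gas phase is 5.8 kcal/mol below the complex of the two partners, with C3-C5 at 1.57 Å (bond order 0.91), C1-O8 at 1.55 Å (0.79). The point at 74% of that stretch is not the path's end: its energy stands 26.3 kcal/mol above the minimum at the product end of the path. The calculation gives a reaction energy in electronic energy between the minima at the two ends of the path at B3LYP-D3(BJ)/def2-SVP in the gas phase that comes to -32.1 kcal/mol.

Do C3-C5 and C1-O8 change together or one after the other? At the transition state, C1-O8 is less advanced than C3-C5. Taking each bond on its own, C3-C5 reaches half of its change at 35% of the stretch of the path in which the bonds change, and C1-O8 reaches half of its change at 56% of that stretch. The sequence: the blind forecast that C3-C5 would change before C1-O8 along the path holds: along the path C1-O8 lags behind C3-C5. And the shape of the path: the forecast that the path would run in two stages does not hold: along the path the bonds change in one stage.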